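Here is the drawing that set off the forecaster's first thought, and you should look at it the same way: `[CH2:7]=[NH+:5][CH2-:1].CC(C)O[CH:3]=[CH2:8]>>CC(C)O[C@@H:3]1[CH2:1][NH:5][CH2:7][CH2:8]1`. As drawn, from left to right, this step is a 1,3-dipolar cycloaddition of an azomethine ylide to an alkene. To fix the names, partner A is `[CH2:7]=[NH+:5][CH2-:1]`, which bears C1, N5 and C7, and partner B is `[CH2:8]=[CH:3]OC(C)C`, which bears C3 and C8. Read the atoms off with me. The new bonds C7-C8 and C1-C3 close a ring of five atoms, and the isopropoxy group stays on C3. C8-C3 drops to a single bond, and so does C7-N5.

What was that first thought? The forecaster reasoned that partner A would be a strongly nucleophilic dipole lying high in energy, since it would have no group to stabilize it. A dipole of that sort should add with a low barrier. Then it turned to partner B. The forecaster reasoned that the isopropoxy group on C3 would raise the occupied orbital of the alkene and leave its empty one unlowered. It concluded that the main orbital interaction would be weaker than with an electron-poor alkene. The barrier above the complex should therefore be low but real.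

And the two new bonds, what would you guess for them? The forecaster reasoned that nucleophilic attack would come at the unsubstituted end, C8, mistaking it for the electrophilic end when in an enol ether it is the nucleophilic one. It argued, also mistakenly, that positive character would then collect on C3 beside the oxygen, though a nucleophile attacking C8 would make C3 more negative. On the forecaster's reasoning, C7-C8 should be clearly the more formed of the two bonds at the transition state, and C1-C3 should stay the longer one. Last, the forecaster expected an early transition state, since the ring closure should be strongly exothermic and the dipole energetic. Both new bonds should still be long at that point, and the ring should be far from closed.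

Keep those expectations in front of you as we turn to the calculation. What kind of saddle point does it locate? It has a single imaginary frequency of 371i cm-1, and the path runs in one stage.

How high is the climb? One convention comes before the number: unless the sentence names something else, read every energy as electronic energy at ωB97M-V/def2-TZVP on geometries from B3LYP-D3(BJ)/def2-SVP in the gas phase and every barrier as measured from the complex of the two partners. The calculation gives a 9.6 kcal/mol barrier at ωB97M-V/def2-TZVP//B3LYP-D3(BJ)/def2-SVP in the gas phase, in electronic energy, above the complex of the two partners. The blind forecast of 9.0 kcal/mol for the barrier in electronic energy above the complex of the two partners at ωB97M-V/def2-TZVP//B3LYP-D3(BJ)/def2-SVP in the gas phase lies 0.6 kcal/mol under the calculated value and counts as a hit. Next comes a reaction energy of -63.6 kcal/mol at ωB97M-V/def2-TZVP//B3LYP-D3(BJ)/def2-SVP in the gas phase, in electronic energy, between the minima at the two ends of the path.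

What goes into reaching the saddle point? Getting into its geometry takes an electronic distortion energy of partner A of 7.8 kcal/mol at B3LYP-D3(BJ)/def2-SVP in the gas phase. The other molecule comes with an electronic distortion energy of partner B of 6.1 kcal/mol at B3LYP-D3(BJ)/def2-SVP in the gas phase. Set against these stands an electronic interaction energy of -13.0 kcal/mol between the two distorted partners at the transition state at B3LYP-D3(BJ)/def2-SVP in the gas phase. And the frontier orbitals? The gap from the HOMO of partner A to the LUMO of partner B at B3LYP-D3(BJ)/def2-SVP, 5.1 eV, is smaller than the gap from the HOMO of partner B to the LUMO of partner A at B3LYP-D3(BJ)/def2-SVP, 6.2 eV.

Now the geometry. Take the bond that closes on C8. The optimised structure has C7-C8 measuring 2.42 Å at the transition state. The forecast of 2.15 Å for C7-C8 is 0.27 Å shorter than the calculated value. And the bond from C1 to C3? Here the calculation has C1-C3 measuring 2.45 Å. The forecast of 2.50 Å for C1-C3 is 0.05 Å longer than the calculated value and counts as a hit. For scale, the ring has C7-C8 measuring 1.56 Å at the product end of the path and C1-C3 measuring 1.54 Å.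

A word on terms comes next: by bond order is meant the Wiberg bond order in the IAO basis, by charge the IAO charge, at B3LYP-D3(BJ)/def2-SVP. The forming bonds show a bond order of 0.28 for C7-C8 at the transition state and a bond order of 0.27 for C1-C3. The partners' own bonds stand at a bond order of 1.36 for C7-N5, a bond order of 1.61 for C8-C3 and a bond order of 1.30 for N5-C1. C7-C8 and C1-C3 are about equally far along at the transition state, with a synchronicity of 0.98 at the transition state. The two bonds are thus more evenly formed than forecast, without the clear lead expected for C7-C8. How much charge has moved by then? Partner A has given up 0.08 e of charge at the transition state, and partner B has taken up 0.08 e of charge at the transition state. On average the two forming bonds stand at 28% of their change in bond order at the transition state. So where on the path does the saddle point stand? The blind forecast that the transition state would be early holds: the saddle point is early.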